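Two bonds have to be made in `C/[N+:4]([O-:7])=[CH:6]/c1cccs1.C[C:5]1=[CH:1]C1>>C[N:4]1[O:7][C@@:5]2(C)C[C@H:1]2[C@H:6]1c1cccs1`: C6-C1 and O7-C5. Nothing has to be broken outright. C6-N4 drops to a single bond, and C1-C5 drops to a single bond as well.

The nitrone `C/[N+:4]([O-:7])=[CH:6]/c1cccs1` carries the formal positive charge on N4 and the formal negative charge on O7. N4 also bears a methyl group, and C6 bears a hydrogen and the thienyl ring. C6 and O7 are the two ends of a chain with N4 in the middle, and these two ends are the atoms that take up the new bonds. The alkene `C[C:5]1=[CH:1]C1` is a three-membered ring with a methyl group on one carbon of its double bond. That carbon is C5. The other carbon of the double bond, C1, bears a hydrogen. The methylene carbon of the ring stands outside the drawn bond changes.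

C6 joins C1 and O7 joins C5, so N4, O7, C5, C1 and C6 close into a ring. The product `C[N:4]1[O:7][C@@:5]2(C)C[C@H:1]2[C@H:6]1c1cccs1` holds a five-membered ring fused to a three-membered ring. C1-C5 is the bond that the two rings share, and C5 carries O7, C1, the methyl group and the methylene carbon.

As drawn, from left to right, this step is a 1,3-dipolar cycloaddition of a nitrone to an alkene. The group on the reacting carbon of the ring sits under the dipole's middle atom, and the ring that holds the reacting double bond points away from that atom.

In what follows, unless something else is named, an energy here is an electronic energy at B3LYP-D3(BJ)/def2-SVP in the gas phase and a barrier is counted from the complex of the two partners. Throughout, by bond order is meant the Wiberg bond order in the IAO basis, by charge the IAO charge. The path runs in one stage. The atoms to watch along it are C6 and C1, and O7 and C5. Once 4% of the stretch of the path in which the bonds change lies behind, the electronic energy at B3LYP-D3(BJ)/def2-SVP in the gas phase has come to 7.8 kcal/mol above the complex of the two partners; C6-C1 measures 2.70 Å (bond order 0.05), O7-C5 measures 2.56 Å (0.06).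

Where does the transition state lie? The transition state comes at 40% of the stretch of the path in which the bonds change. How high does it stand? The saddle point carries a 15.1 kcal/mol barrier above the complex of the two partners, in electronic energy at B3LYP-D3(BJ)/def2-SVP in the gas phase. Beside it stands a 17.8 kcal/mol barrier above the complex of the two partners, in electronic energy at ωB97M-V/def2-TZVP//B3LYP-D3(BJ)/def2-SVP in the gas phase. How far have the bond changes come at that saddle point? Judged by how far the bond changes have come at the transition state, 31% on average (under 40% early, over 60% late), the transition state is early; the per cent of the stretch says where it lies on the way, which is another measure.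

Attention returns to C6 and O7, the atoms that carry the new bonds. Once 74% of the stretch of the path in which the bonds change lies behind, the electronic energy at B3LYP-D3(BJ)/def2-SVP in the gas phase has come to 1.4 kcal/mol below the complex of the two partners; C6-C1 measures 1.85 Å (bond order 0.77), O7-C5 measures 1.82 Å (0.67). The point at 74% of that stretch is not the path's end: its energy stands 33.8 kcal/mol above the minimum at the product end of the path. The step has a reaction energy that comes to -35.2 kcal/mol between the minima at the two ends of the path, in electronic energy at B3LYP-D3(BJ)/def2-SVP in the gas phase. On the same geometries the more reliable ωB97M-V/def2-TZVP gives this step a reaction energy of -44.5 kcal/mol.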